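Ester groups sit directly on both carbons that react, and a methyl group sits on the nitrogen that reacts, in the step `COC(=O)[C:5]#[N+:4][N-:1]C.COC(=O)[C:8]#[N:9]>>COC(=O)[c:5]1[n:4][n:1](C)[c:8](C(=O)OC)[n:9]1`. As drawn, from left to right, this step is a 1,3-dipolar cycloaddition of a nitrile imine to a nitrile. The nitrile imine `C[N-:1][N+:4]#[C:5]C(=O)OC` carries its methyl ester group on C5, which is triple-bonded to N4. N4 bears the formal positive charge, and N1, joined to N4, bears the formal negative charge and a methyl group. The nitrile `COC(=O)[C:8]#[N:9]` likewise carries a methyl ester group on C8, which is triple-bonded to N9, and N9 bears no substituent. Two bonds form: C5-N9 joins the ester-bearing carbon of the nitrile imine to the nitrile nitrogen, and N1-C8 joins the methyl-bearing nitrogen to the nitrile carbon. C5-N4 and N9-C8, drawn as triple bonds in the reactants, are drawn as ring bonds in the product. The product `COC(=O)[c:5]1[n:9][c:8](C(=O)OC)[n:1](C)[n:4]1` is an uncharged five-membered ring of two carbons and three nitrogens, in which C5 and C8 each bear an ester group and N1 bears the methyl group. Both barriers are electronic energies in the gas phase, counted from the separated molecules, on geometries from B3LYP-D3(BJ)/def2-SVP. 7.9 kcal/mol at B3LYP/def2-SVP, 2.0 kcal/mol at B3LYP-D3(BJ)/def2-SVP: this step's barrier moves by -5.9 kcal/mol between the two. Among the 39 steps of its class computed alike the median move is -5.7 kcal/mol; between -6.8 kcal/mol and -4.6 kcal/mol lie eight of ten: this step lies inside that span. In eight of ten or more of these steps the class's median, added to the barrier at B3LYP/def2-SVP, gave the barrier at B3LYP-D3(BJ)/def2-SVP to within 1.1 kcal/mol: on a next step of the class computed alike allow for that much. With nothing added this step's barriers at B3LYP/def2-SVP and at B3LYP-D3(BJ)/def2-SVP lie 5.9 kcal/mol apart; with the median added the sum reads 2.2 kcal/mol and misses by 0.2 kcal/mol: within the allowance. This step is itself among the 39 steps counted.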